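The forecaster had only the drawn structures, the list of bonds that change, and the method to be used; it saw nothing of the geometry or energy that came afterwards. The starting material is `C/[CH:1]=[C:7](O)\[C:2](C)=[N:8]\C`, an open chain of four reacting atoms running from C1 through C7 and C2 to N8. C1 carries a methyl group and a hydrogen, C7 the hydroxyl group, C2 a methyl group, and N8 its own methyl group. The product is `C[C:2]1=[C:7](O)[C@@H:1](C)[N:8]1C`, a ring of four atoms. On paper the change is easy to follow. C1-N8 forms. C7-C1 drops to a single bond. C7-C2 rises to a double bond. C2-N8 drops to a single bond. Nothing breaks outright.

The forecaster reasoned that an open conjugated chain would be given up for a small ring with nitrogen in it. It thought that the product should therefore lie above the starting material. The forecaster concluded that the transition state should look like the product, with the ring already largely made. It expected C1-N8 to be longer there than a normal single bond, yet well inside a mere contact distance. The forecaster judged that the hydroxyl and methyl groups would do little to ease the closure. It reasoned that the cost of giving up conjugation and building the ring would remain, so the barrier should be high.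

Now to the calculation, geometry before energy. The path runs in one stage. At the saddle point the calculation gives C1-N8 at 2.08 Å at the transition state, and the finished ring has C1-N8 at 1.51 Å at the product end of the path. For what comes next, by bond order is meant the Wiberg bond order in the IAO basis, by charge the IAO charge, at B3LYP-D3(BJ)/def2-SVP. The closing bond appears as C1-N8 with a bond order of 0.54 at the transition state, and C1-N8 has covered 53% of the way to its product bond order. Along the rest of the ring the calculation gives C7-C1 with a bond order of 1.26, C7-C2 with a bond order of 1.43 and C2-N8 with a bond order of 1.36. The charges at the two ends that meet are also worth a look. The calculation puts -0.19 e on C1 at the reactant end of the path and -0.29 e on N8. At the top of the path it puts -0.04 e on C1 at the transition state and -0.27 e on N8.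

The energies need a convention: the level is ωB97M-V/def2-TZVP//B3LYP-D3(BJ)/def2-SVP in the gas phase and the energies are given in electronic energy, unless something else is named; a barrier is counted from the minimum at the reactant end of the path. For the ring closure the calculation gives a 49.5 kcal/mol barrier in electronic energy above the minimum at the reactant end of the path at ωB97M-V/def2-TZVP//B3LYP-D3(BJ)/def2-SVP in the gas phase. For the whole step it gives a reaction energy of 15.6 kcal/mol in electronic energy between the minima at the two ends of the path at ωB97M-V/def2-TZVP//B3LYP-D3(BJ)/def2-SVP in the gas phase.

That leaves the guesses, one at a time. On the closing distance: the blind forecast of 2.05 Å for C1-N8 at the transition state came out 0.03 Å too short, which counts as a hit. On where the saddle point lies along the path: the blind forecast that the transition state would be late does not hold: the saddle point is central. On the height of the climb: the blind forecast of 40.0 kcal/mol for the barrier in electronic energy above the minimum at the reactant end of the path at ωB97M-V/def2-TZVP//B3LYP-D3(BJ)/def2-SVP in the gas phase came out 9.5 kcal/mol too low.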